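`C1CC1/[CH:2]=[CH:9]/[CH:6]=[CH2:7].O=[N+]([O-])[CH:3]=[CH2:1]>>O=[N+]([O-])[C@@H:3]1[CH2:7][CH:6]=[CH:9][C@@H:2](C2CC2)[CH2:1]1`

`C1CC1/[CH:2]=[CH:9]/[CH:6]=[CH2:7].O=C[CH:3]=[CH2:1]>>O=C[C@@H:3]1[CH2:7][CH:6]=[CH:9][C@@H:2](C2CC2)[CH2:1]1`

Each of the two reactions drawn here, read from left to right, is a Diels-Alder reaction.

The single change between the two drawings is one group on C3: the nitro member has a nitro group there, and the formyl member has a formyl group. The diene is the same molecule in both members, an open chain of four carbons running C7, C6, C9, C2, with a double bond between C7 and C6, another between C9 and C2, and a cyclopropyl ring on C2. The partner in each member is a two-carbon alkene, with C3 double-bonded to C1, and C1 is a bare methylene end. In both members, C7-C3 forms and C2-C1 forms. No bond breaks outright. C7-C6 drops to a single bond, C9-C2 drops to a single bond, C3-C1 drops to a single bond, and C6-C9 rises to a double bond. The varied group stands directly on a reacting atom: C3 is one end of the new bond C7-C3. Each product is a ring of six carbons, C3, C7, C6, C9, C2 and C1, with its one ring double bond at C6-C9, the varied group still on C3 and the cyclopropyl ring still on C2. C1 is the methylene between those two ring atoms.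

All barriers here come from one level, B3LYP-D3(BJ)/def2-SVP, in the gas phase; gaps of 1.0 kcal/mol or less are left uncalled; no structure is optimised anew for the other kind of energy: geometries and harmonic frequencies are those of B3LYP-D3(BJ)/def2-SVP; for either member a barrier is the height above the separated molecules; a free energy here means 298.15 K and an ideal gas at 1 atm for every molecule; from two separated molecules a barrier in free energy also counts the free motion that is lost when the two move as one at the saddle point, which the electronic energy leaves out.

The nitro member comes to a barrier of 8.5 kcal/mol in electronic energy, the formyl member to one of 10.9 kcal/mol; the gap is 2.4 kcal/mol, and the lower barrier is the nitro member's.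

The nitro member's barrier stands at 24.2 kcal/mol and the formyl member's at 26.3 kcal/mol in free energy; the nitro member's is the lower by 2.1 kcal/mol.

From electronic energy to free energy the nitro member's barrier moves by +15.7 kcal/mol and the formyl member's by +15.4 kcal/mol; the gap between the two, counted as the formyl member's barrier less the nitro member's, changes from +2.4 kcal/mol to +2.1 kcal/mol, by 0.3 kcal/mol.

Among 3,505 counted pairs that 3,749 reactions of the class form, the same change of the kind of energy moves a barrier by 15.0 kcal/mol in the median and a pair's gap by 0.3 kcal/mol, sizes without sign; eight of ten gaps move by 0.7 kcal/mol or less; the order that is called in electronic energy, in 2,051 pairs, stands in free energy in 1,832, is turned round in 1 and is too close to call in 218; the count holds this pair too.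

As for a further pair of this class, the gap in electronic energy stands for the gap in free energy, give or take 0.7 kcal/mol in eight cases of ten; the barriers themselves move at least twice as far: 15.0 kcal/mol in the median against 0.3 kcal/mol; how true the harmonic treatment is lies outside these numbers.

For this pair the gap's move is 0.3 kcal/mol: within the 0.7 kcal/mol of eight in ten; the pair's order holds: the nitro member has the lower barrier in electronic energy and in free energy.

How often such an estimate holds was counted on some computed cases of the class; for further cases it may hold less often.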